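`CCC[C@H:5]1[CH2:3][C:4](=O)[O:7]1>>CCC[CH:5]=[O:7].O=[C:4]=[CH2:3]`

`O=[C:4]1[CH2:3][C@@H:5](c2ccccc2Cl)[O:7]1>>O=[C:4]=[CH2:3].Clc1ccccc1[CH:5]=[O:7]`

One class holds both reactions shown: taken from left to right as drawn, either one is a [2+2] cycloreversion of a beta-lactone to a ketene and a carbonyl compound.

The single change between the two structures is one group: propyl in the propyl member, 2-chlorophenyl in the 2-chlorophenyl member. The left-hand side of each reaction holds one molecule, a beta-lactone with a four-membered ring. Its ring atoms are C3, C4, C5 and O7: C3 is bonded to C4 and C5, O7 is bonded to C4 and C5, and C4 also carries a carbonyl oxygen. The right-hand side holds two molecules: ketene, whose two carbons are C3 and C4, and an aldehyde, whose carbonyl group is C5 and O7. Two bonds of the left-hand side are gone on the right-hand side: C3-C5 and O7-C4 break. C3-C4 rises to a double bond, and C5-O7 rises to a double bond. No bond on the right-hand side joins two atoms that are unbonded on the left-hand side. The changed group stands directly on C5, an atom whose bonds change, on both sides: on the ring carbon of the beta-lactone and on the carbonyl carbon of the aldehyde. In the 2-chlorophenyl member the chlorine stands further off, on the benzene-ring carbon next to the one bonded to C5.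

Lower means more negative or less positive, and a lower member is named only where the two differ by more than 1.0 kcal/mol; the same structures, those optimised in the gas phase, are used in both media; the four reaction energies are electronic energies, computed at B3LYP-D3(BJ)/def2-SVP; a reaction energy is, for both members, the difference between the separate, relaxed molecules of the two sides, left-hand side subtracted from right-hand side.

In the gas phase, 30.9 kcal/mol is computed as the reaction energy of the propyl member, 29.3 kcal/mol as that of the 2-chlorophenyl member: the 2-chlorophenyl member is lower in reaction energy by 1.6 kcal/mol.

The propyl member has a reaction energy of 31.3 kcal/mol in a conductor-like polarizable continuum model of acetonitrile, the 2-chlorophenyl member one of 29.4 kcal/mol; the two differ by 1.9 kcal/mol, with the 2-chlorophenyl member the lower.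

The difference, the 2-chlorophenyl member's reaction energy less the propyl member's, is what a formal exchange would cost or give: the 2-chlorophenyl member's reaction forwards together with the propyl member's backwards.

On going from the gas phase to the conductor-like model of acetonitrile the reaction energy of the propyl member shifts by +0.4 kcal/mol, the one of the 2-chlorophenyl member by +0.1 kcal/mol; with its sign, the difference is -1.6 kcal/mol before and -1.9 kcal/mol after the change, 0.3 kcal/mol apart.

The count for this class covers 170 pairs built from 138 reactions: a reaction energy shifts by 0.4 kcal/mol in the median, a difference by 0.5 kcal/mol (sizes only); eight in ten differences change by 1.0 kcal/mol at most; for the 136 pairs that can be ranked in the gas phase, the ranking in the conductor-like model of acetonitrile is the same in 129, reversed in none and too close to call in 7; this pair was itself counted for the class.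

On a further pair from this class, carry the difference in the gas phase over unchanged; eight times out of ten the difference in the conductor-like model of acetonitrile lies within 1.0 kcal/mol of that; the ranking is kept in 129 of 136 ranked pairs; in this class one reaction energy alone shifts no more than a difference changes: 0.4 kcal/mol against 0.5 kcal/mol in the median; the accuracy of the continuum model is not what these counts test.

For this pair the rule is off by 0.3 kcal/mol, a miss within the 1.0 kcal/mol that covers eight pairs in ten; and the 2-chlorophenyl member keeps the lower reaction energy from the gas phase to the conductor-like model of acetonitrile.

How often such an estimate holds was counted on some computed cases of the class; for further cases it may hold less often.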